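Which bonds change in `CC(=O)[C:10]1=[CH:4][C@:11]2(Cl)[C:3](=O)[O:9][C@H:6]1[CH:8]=[CH:5]2>>O=[C:3]=[O:9].CC(=O)[c:10]1[cH:6][cH:8][cH:5][c:11](Cl)[cH:4]1`, and what barrier does the calculation give for that change? The bonds to be broken are C11-C3 and C6-O9, and no bond has to be made between atoms not yet joined. As drawn, from left to right, this step is a retro-Diels-Alder loss of carbon dioxide from the bicyclic adduct of a 2-pyrone and an alkyne. The reactant is a bicyclic lactone: a six-membered carbocycle of C10, C4, C11, C5, C8 and C6, with double bonds C4-C10 and C5-C8, is spanned between the bridgeheads C11 and C6 by the two-atom lactone bridge of C3 and O9. C3 carries the carbonyl oxygen. Bridgehead C11 bears the chlorine, bridgehead C6 a hydrogen, and C10 the acetyl group, with C4 between C10 and C11. Once both bridge bonds are broken, C3 and O9 leave as carbon dioxide, in which O9-C3 rises to a double bond. The carbocycle is now a benzene ring, its chlorine and acetyl group meta to each other across C4. On geometries from B3LYP-D3(BJ)/def2-SVP throughout: electronic energies in the gas phase, with barriers from the reactant at its lowest located minimum. -1.3 kcal/mol: by so much this step's barrier moves from B3LYP-D3(BJ)/def2-SVP, 15.6 kcal/mol, to B3LYP-D3(BJ)/def2-TZVP, 14.3 kcal/mol. Among the 357 steps of its class computed alike the median move is -1.6 kcal/mol; between -2.0 kcal/mol and -1.3 kcal/mol lie eight of ten: this step lies at the upper edge of that span. What carries over to a next step computed alike is the barrier at B3LYP-D3(BJ)/def2-SVP plus the class's median, with an allowance of 0.4 kcal/mol, as an estimate of the barrier at B3LYP-D3(BJ)/def2-TZVP: of the steps counted, eight of ten or more bear that out. 1.3 kcal/mol is this step's miss with nothing added, 0.3 kcal/mol its miss with the median added (15.6 kcal/mol gives 14.0 kcal/mol, against 14.3 kcal/mol at B3LYP-D3(BJ)/def2-TZVP); the second is within the allowance. This step is one of the 357 steps counted.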